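Student: What has to happen to the bonds in `O=[S:7]1(=O)[CH2:5][CH:2]=[CH:1][C@H:9]1c1ccc(F)cc1>>O=[S:7]=O.Fc1ccc(/[CH:9]=[CH:1]\[CH:2]=[CH2:5])cc1`?

Tutor: C5-S7 and C9-S7 have to break, and both belong to S7. The step drawn here, read from left to right, is a cheletropic loss of sulfur dioxide from a 3-sulfolene to a diene. The reactant `O=[S:7]1(=O)[CH2:5][CH:2]=[CH:1][C@H:9]1c1ccc(F)cc1` is a five-membered ring of S7, C5, C2, C1 and C9. S7 carries two doubly bonded oxygens. C5 is a methylene carbon, and C2 and C1 each bear one hydrogen and are joined by the ring's double bond. C9 bears one hydrogen and a para-fluorophenyl group, and it is the stereocentre of the drawing. On the product side stand two separate molecules. One is sulfur dioxide, `O=[S:7]=O`, which is S7 with its two oxygens. The other is the diene `Fc1ccc(/[CH:9]=[CH:1]\[CH:2]=[CH2:5])cc1`, a chain of four carbons in the order C5, C2, C1, C9, with the fluorophenyl group at the C9 end and a methylene at the C5 end. No pair of atoms that is unbonded in the reactant is bonded in the products. C5-C2 rises to a double bond. C1-C9 rises to a double bond. C2-C1 drops to a single bond. The double bond at C9 is drawn cis: the aryl group and C2 lie on the same side of it.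

All energies are electronic energies in the gas phase; one set of geometries, optimised at B3LYP-D3(BJ)/def2-SVP, serves both levels; a reaction energy is the difference between the separate, relaxed molecules of the two sides. For this step the calculation gives a reaction energy of 6.6 kcal/mol at B3LYP-D3(BJ)/def2-SVP and of 10.4 kcal/mol at B3LYP-D3(BJ)/def2-TZVP: the reaction energy shifts by +3.8 kcal/mol. Within the class, over 493 counted steps, the median shift is +4.1 kcal/mol and eight of ten fall between +2.3 kcal/mol and +5.6 kcal/mol; this step, one of those counted, lies inside that span. Given a further step of the class, add 4.1 kcal/mol to its reaction energy at B3LYP-D3(BJ)/def2-SVP to estimate the one at B3LYP-D3(BJ)/def2-TZVP; 1.8 kcal/mol is the margin (how far that span reaches from its median); such a margin covers the move from one level to the other and says nothing of the error left at the second. For this step the rule yields 6.6 kcal/mol plus 4.1 kcal/mol, that is 10.7 kcal/mol; the value computed at B3LYP-D3(BJ)/def2-TZVP is 10.4 kcal/mol; the difference, 0.3 kcal/mol, is inside the margin.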